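A forecaster could see the structures of this step, the bonds that change, the level and the medium, and could see no computed number. The step is drawn as `C[N:6](N)[CH2:4][CH2:9][C:1](=O)O>>[CH2:9]=[CH2:4].C[N:6](N)[C:1](=O)O`. In the reactant, N6 bears a methyl group and an amino group and is bonded to C4. C4 is joined to C9, and C9 is joined to the carboxyl carbon C1, which carries a carbonyl oxygen and a hydroxyl group. The chain between N6 and C1 thus holds only the two methylene carbons. The products are `[CH2:9]=[CH2:4]` and `C[N:6](N)[C:1](=O)O`. C4 and C9 leave as one molecule, and the other molecule keeps the methyl group, the amino group, the carbonyl oxygen and the hydroxyl group. Reading across the arrow, N6-C1 forms, C9-C1 breaks and C4-N6 breaks, while C4-C9 rises to a double bond. No bond to hydrogen appears among the changes, and no bond to oxygen does either. The reacting atoms N6, C4, C9 and C1 form a ring of four atoms at the transition state.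

The forecaster pictured the step as a concerted four-centre fragmentation. It pictured N6 letting go of C4 and attaching to C1 in one move. The forecaster judged this ring to be orbitally unfavourable for a suprafacial thermal process. It reasoned that the barrier should fall in the range of forbidden four-centre rearrangements. The forecaster thought the methyl and amino groups would help only modestly. It expected N6 to be a reasonably nucleophilic centre that could begin to bond to the electrophilic C1. The carbonyl oxygen was expected to absorb the negative charge developing as C9-C1 lengthened. The hydroxyl group on C1 was thought to be a spectator. The new double bond was expected to gain no extra stabilisation from the bare chain. The forecaster judged the bonds lost and gained to be roughly in balance. From that balance it inferred a central transition state. C4-N6 and N6-C1 were both expected to be stretched to similar lengths at that point.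

The height of the pass comes up for the energies, and for these, barriers are counted from the minimum at the reactant end of the path; unless something else is named they are given in electronic energy, in the gas phase, at M06-2X/def2-TZVP//B3LYP-D3(BJ)/def2-SVP. The calculation gives a barrier in electronic energy above the minimum at the reactant end of the path at M06-2X/def2-TZVP//B3LYP-D3(BJ)/def2-SVP in the gas phase that comes to 68.0 kcal/mol. The blind forecast of 62.0 kcal/mol for the barrier in electronic energy above the minimum at the reactant end of the path at M06-2X/def2-TZVP//B3LYP-D3(BJ)/def2-SVP in the gas phase lies 6.0 kcal/mol under the calculated value. The step as a whole comes with an 8.8 kcal/mol reaction energy in electronic energy between the minima at the two ends of the path at M06-2X/def2-TZVP//B3LYP-D3(BJ)/def2-SVP in the gas phase.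

Geometry is the next question, and the path runs in one stage. The nitrogen-carbon bond that breaks goes from C4-N6 at 1.45 Å at the reactant end of the path to C4-N6 at 1.95 Å at the transition state. The forecast of 2.05 Å for C4-N6 is 0.10 Å longer than the calculated value and counts as a hit. The new bond to the carboxyl carbon appears with N6-C1 at 1.36 Å at the product end of the path and N6-C1 at 1.56 Å at the transition state. On this distance, the forecast of 1.95 Å for N6-C1 is 0.39 Å longer than the calculated value. The carbon-carbon bond that breaks goes from C9-C1 at 1.51 Å at the reactant end of the path to C9-C1 at 2.08 Å at the transition state.

For the electronic side of the ring, the charges are IAO charges and the bond orders are of Wiberg's kind, in the IAO basis, at B3LYP-D3(BJ)/def2-SVP. The saddle point carries a bond order of 0.79 for N6-C1 at the transition state, a bond order of 0.37 for C9-C1 and a bond order of 0.45 for C4-N6. The bond between the two methylene carbons shows a bond order of 1.36 for C4-C9. The bond order of C9-C1 at the transition state, 0.37, is smaller than that of C4-N6, 0.45. Along the path C9-C1 and C4-N6 change together.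

Charges on the ring atoms are best read in pairs. The carbon that parts from the carboxyl group has C9 with a charge of -0.29 e at the reactant end of the path and C9 with a charge of -0.45 e at the transition state, written here as C9 with its two values. The nitrogen pair is N6 with a charge of -0.16 e at the reactant end of the path and N6 with a charge of -0.05 e at the transition state. The carboxyl carbon pair is C1 with a charge of 0.53 e at the reactant end of the path and C1 with a charge of 0.54 e at the transition state. The remaining methylene carbon pair is C4 with a charge of -0.12 e at the reactant end of the path and C4 with a charge of -0.12 e at the transition state.

How far each bond has travelled comes last. N6-C1 stands at 67% of its change in bond order, C9-C1 stands at 62% of its change in bond order, and C4-N6 stands at 56% of its change in bond order. On average the three forming and breaking bonds stand at 61% of their change in bond order, and the calculation adds a synchronicity of 0.95 at the transition state. The blind forecast that the transition state would be central does not hold: this is a late transition state.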